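Question: what does the computed free-energy barrier for the ring opening of `[H]/N=C1\[C-:5](O)[C@H:7](O)[N@H+:1]1C` to `[H]/N=C(NC)\C(O)=C/O` come to in time?

The bonds change within a ring of four atoms, and N1, C7 and C5 are three of them. In the labelled reactant `[H]/N=C1\[C-:5](O)[C@H:7](O)[N@H+:1]1C` the ammonium nitrogen N1 carries a formal positive charge and the carbon C5 a formal negative one; C7, which bears a hydroxyl group, is bonded to both. N1-C7 breaks, and the ring opens. C5-C7 rises to a double bond. In the product `[H]/N=C(\[C:5](O)=[CH:7]/O)[NH:1]C` no formal charge is left. How high is the barrier, and how long does a population of the reactant last against it?

On the convention: unless something else is named, an energy here is a free energy (low modes after Grimme, 1 M) at ωB97M-V/def2-TZVP on geometries from B3LYP-D3(BJ)/def2-SVP in the gas phase, and a barrier is counted from the minimum at the reactant end of the path. For the opening the calculation finds a barrier of 14.8 kcal/mol in free energy (low modes after Grimme, 1 M) above the minimum at the reactant end of the path at ωB97M-V/def2-TZVP//B3LYP-D3(BJ)/def2-SVP in the gas phase.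

Two quantities translate such a barrier into time. The rate constant is what transition state theory gives for the barrier at one stated temperature, for the gas phase. The half-life is the time after which half of the starting molecules are left at that rate constant.

Transition state theory turns the barrier into an Eyring rate constant of 1.2 x 10^-4 s-1 at 195 K (-78 °C), from the free energy (low modes after Grimme, 1 M) barrier carried to that temperature. That rate constant yields a half-life of 98.4 min at 195 K (-78 °C), from the free energy (low modes after Grimme, 1 M) barrier carried to that temperature. Such a time is part of a working day. The same treatment gives a temperature of -76 °C at which the half-life comes to one hour.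

All these times carry the uncertainty of the barrier beneath them. None of these times is sharper than the barrier behind it, and a barrier at this level may be off by 3 to 5 kcal/mol, which at room temperature is a factor of about 160 to 4,600 in rate.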